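In `[N-:1]=[N+:6]=[O:2].C/[CH:4]=[CH:3]\C=O>>C[C@H:4]1[N:1]=[N:6][O:2][C@H:3]1C=O` the new bonds are O2-C3 and N1-C4, and C3-C4 and O2-N6 each drop to a single bond. The ring that closes holds five atoms: O2, N6, N1, C4 and C3. The partner `[N-]=[N+]=O` is common to both reactions. The one change is the group on C3, an atom that gains a bond: the formyl member brings `C/[CH:4]=[CH:3]\C=O`, with the carbonyl carbon joined straight to C3, and the cyanomethyl member brings `C/[CH:4]=[CH:3]\CC#N`, with a methylene carbon between C3 and the cyano group. C4 carries a methyl group in both.

A careful reader wants several things settled and takes none of them on trust. Does a group on C3 alter the barrier at all, and in which direction? Does it act on O2-C3 alone, or does N1-C4, one atom along, answer too? What happens to the charges on the reacting atoms? And where does each member end up?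

The barrier has to be settled before anything else. For the energies here, the level is ωB97M-V/def2-TZVP//B3LYP-D3(BJ)/def2-SVP in the gas phase, the energies are given in electronic energy and a barrier is counted from the separated molecules, unless something else is named. Across the pair, from the cyanomethyl member to the formyl member the barrier in electronic energy above the separated molecules at ωB97M-V/def2-TZVP//B3LYP-D3(BJ)/def2-SVP in the gas phase goes up by 1.8 kcal/mol, from 28.6 kcal/mol to 30.4 kcal/mol.

That figure names neither a bond nor an atom, and the transition states have to be examined one bond at a time. For what comes next, charges are IAO charges and bond orders are Wiberg bond orders in the IAO basis, at B3LYP-D3(BJ)/def2-SVP.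

The group stands on C3. What is the O2-C3 distance in each member? The cyanomethyl member has an O2-C3 distance of 2.08 Å at the transition state of the cyanomethyl member, and the formyl member has an O2-C3 distance of 2.11 Å at the transition state of the formyl member. How long is N1-C4? N1-C4 at the transition state of the cyanomethyl member, 2.01 Å, is longer than that bond at the transition state of the formyl member, 1.88 Å. Within the formyl member, which of the two new bonds has come further? At the transition state of the formyl member, O2-C3 is less advanced than N1-C4. And where on the path do the two structures stand? The transition state is central in both members.

Distances leave the electrons unaccounted for. Begin at the two atoms of `[N-:1]=[N+:6]=[O:2]` that take up the new bonds. The charge on O2 at the transition state of the cyanomethyl member, -0.30 e, is more negative than that at the transition state of the formyl member, -0.27 e, and the charge on N1 at the transition state of the cyanomethyl member, -0.16 e, and that at the transition state of the formyl member, -0.16 e, are about the same. What does C3, the atom with the group, carry? The charge on C3 at the transition state of the cyanomethyl member, -0.06 e, is more positive than that at the transition state of the formyl member, -0.14 e. Then the far end of the path: where does each member finish? The reaction energy in electronic energy between the separate, relaxed molecules of the two sides at ωB97M-V/def2-TZVP//B3LYP-D3(BJ)/def2-SVP in the gas phase for the cyanomethyl member, -13.6 kcal/mol, is lower than that for the formyl member, -9.6 kcal/mol. One reacting atom remains: what charge does C4 carry? The charge on C4 at the transition state of the cyanomethyl member, -0.10 e, is more negative than that at the transition state of the formyl member, -0.06 e.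

Does the barrier go along with the charge on C4?

In this pair the lower barrier in electronic energy above the separated molecules at ωB97M-V/def2-TZVP//B3LYP-D3(BJ)/def2-SVP in the gas phase goes with the more negative charge on C4 at the transition state.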